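The bonds to be made and broken are named by the atom labels of the reaction `O=c1o[cH:5][cH:7][cH:2][c:3]1C(F)(F)F.c1coc([C:1]#[CH:4])n1>>O=C1O[C@@H:5]2[CH:7]=[CH:2][C@@:3]1(C(F)(F)F)[CH:4]=[C:1]2c1ncco1`. The step drawn here, read from left to right, is a Diels-Alder reaction of a 2-pyrone with an alkyne. On the left stands the pyrone, a six-membered ring of five carbons and one oxygen. A carbonyl group sits in this ring, at the carbon between the ring oxygen and C3. Written with localised bonds, the pyrone has double bonds at C3-C2 and C7-C5 and a single bond at C2-C7. The other molecule is an alkyne, with a triple bond between C1 and C4. C4 carries a hydrogen. C1 is bonded to an oxazole, a five-membered ring of three carbons, one oxygen and one nitrogen, and the attachment point is the oxazole carbon between its oxygen and its nitrogen. At the reacting atoms of the pyrone, C3 bears the trifluoromethyl group and is bonded to the carbonyl carbon, while C5 bears a hydrogen and is bonded to the ring oxygen. C2 and C7 each bear a hydrogen. Two bonds form in this step. C3-C4 forms, a new bond from the carbon with the trifluoromethyl group to the alkyne carbon with the hydrogen. C5-C1 forms, a new bond from the carbon beside the ring oxygen to the alkyne carbon with the oxazole. None of the drawn bonds breaks. Within the pyrone, C3-C2 drops to a single bond, C7-C5 drops to a single bond and C2-C7 rises to a double bond. In the former alkyne, C4-C1 drops to a double bond. The product is a bridged lactone with C3 and C5 as its bridgeheads. Three bridges of two atoms each link them: the carbonyl carbon and the ring oxygen, then C2 and C7, then C4 and C1. C3 is now bonded to four carbons, one of them in the trifluoromethyl group. C5 carries its hydrogen and the oxygen, and is bonded to C7 and C1. The oxazole stays on C1, and C1 and C4 now share a double bond. At B3LYP-D3(BJ)/def2-SVP in the gas phase: electronic energies, counted from the complex of the two partners; a bond's progress is the share made of its change in Wiberg bond order between the path's two ends. This step's barrier is 22.8 kcal/mol and its reaction energy -34.6 kcal/mol. The saddle point has C3-C4 at 2.26 Å (bond order 0.32) and C5-C1 at 2.19 Å (bond order 0.33). On the mean the two forming bonds have come 33% of their way at the saddle point; the 234 steps of its class computed alike show a median of 33%, eight of ten between 31% and 35%: this step lies inside that span. These steps split at their median reaction energy, -32.0 kcal/mol: the more downhill half has its saddle points at a median of 32%, the other half at 34%: in this class the bonds have come less far at the saddle points of the more downhill steps; this step is of the more downhill half. Beside two other classes computed alike, from the most downhill on, each with its median reaction energy and the median of how far the bonds have come at its saddle points: 255 steps of the kind a loss of carbon dioxide from a dioxazolone to an isocyanate (the Lossen type): -46.1 kcal/mol, 45%; this step's own class, 234 steps: -32.0 kcal/mol, 33%; 54 steps of the kind a [2+2] cycloreversion of a 4-alkylidene beta-lactone to two ketenes: +24.5 kcal/mol, 57%. Within 2 points of the median of this step's class: there lie eight of ten or more of its steps, and so much a next step of the class has to allow for; less far the more downhill that next step is.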